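In `C[C-:8]([CH:3]=[CH2:1])[N+:4](c1ccccc1F)=[CH2:6]>>C[C:8]1=[CH:3][CH2:1][CH2:6][N:4]1c1ccccc1F` no bond has to be broken as drawn; the one bond to be made is C6-C1, which forms between the two methylene ends. As drawn, from left to right, this step is a 1,5-electrocyclisation of a C-vinyl azomethine ylide. C8 carries the methyl group and the formal negative charge, and it is bonded to C3 and to N4. N4 carries the formal positive charge and a phenyl ring with a fluorine atom beside its point of attachment, and it is joined to the methylene end C6 by a double bond. C3 is joined to the methylene end C1 by a second double bond. C1 and C6 are the two terminal carbons of the chain C1, C3, C8, N4, C6, so a bond between them closes a ring of five atoms. In the product as drawn, C8-C3 rises to a double bond, C3-C1 drops to a single bond, N4-C6 drops to a single bond, and both formal charges are gone. The ring holds four carbons and N4, which keeps the fluorinated phenyl ring, and the methyl group stays on C8.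

The saddle point of this step and the minima on both sides were optimised at B3LYP-D3(BJ)/def2-SVP; every other level here is a single point on those geometries. How high is the barrier to forming C6-C1? How far does that number differ from level to level? The level is B3LYP-D3(BJ)/def2-SVP in the gas phase, the energies are given in electronic energy and a barrier is counted from the reactant at its lowest located minimum, unless something else is named. Three other levels stand beside the geometry's own. Two of them share one basis set and come first. For the first of the two, from B3LYP-D3(BJ)/def2-SVP to B3LYP/6-31G(d)//B3LYP-D3(BJ)/def2-SVP the barrier, counted from the reactant at its lowest located minimum, moves by 0.9 kcal/mol: the two values count as about the same; both barriers are in electronic energy in the gas phase. For the second, from B3LYP-D3(BJ)/def2-SVP to M06-2X/6-31G(d)//B3LYP-D3(BJ)/def2-SVP the barrier, counted from the reactant at its lowest located minimum, falls by 1.7 kcal/mol; both barriers are in electronic energy in the gas phase. The third has a functional and a basis set of its own, and from B3LYP-D3(BJ)/def2-SVP to PBE0-D3(BJ)/def2-TZVP//B3LYP-D3(BJ)/def2-SVP the barrier, counted from the reactant at its lowest located minimum, moves by 0.3 kcal/mol: the two values count as about the same; both barriers are in electronic energy in the gas phase.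

Now the barriers themselves, starting from the geometry's own level. Closing the ring takes a barrier of 11.2 kcal/mol at B3LYP-D3(BJ)/def2-SVP in the gas phase, in electronic energy, above the reactant at its lowest located minimum. The next entry, in the same order of levels as before, is a barrier of 10.3 kcal/mol at B3LYP/6-31G(d)//B3LYP-D3(BJ)/def2-SVP in the gas phase, in electronic energy, above the reactant at its lowest located minimum. After it comes a barrier of 9.5 kcal/mol at M06-2X/6-31G(d)//B3LYP-D3(BJ)/def2-SVP in the gas phase, in electronic energy, above the reactant at its lowest located minimum. The last of the four is a barrier of 10.9 kcal/mol at PBE0-D3(BJ)/def2-TZVP//B3LYP-D3(BJ)/def2-SVP in the gas phase, in electronic energy, above the reactant at its lowest located minimum.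

And where does the ring `CC1=CCCN1c1ccccc1F` lie against the open reactant `C=C[C-](C)[N+](=C)c1ccccc1F`? In the same order of levels, the step has a -41.5 kcal/mol reaction energy at B3LYP-D3(BJ)/def2-SVP in the gas phase, in electronic energy, between the reactant and the product, each at its lowest located minimum. Next stands a -43.8 kcal/mol reaction energy at B3LYP/6-31G(d)//B3LYP-D3(BJ)/def2-SVP in the gas phase, in electronic energy, between the reactant and the product, each at its lowest located minimum. Then comes a -50.0 kcal/mol reaction energy at M06-2X/6-31G(d)//B3LYP-D3(BJ)/def2-SVP in the gas phase, in electronic energy, between the reactant and the product, each at its lowest located minimum. The closing entry is a -44.4 kcal/mol reaction energy at PBE0-D3(BJ)/def2-TZVP//B3LYP-D3(BJ)/def2-SVP in the gas phase, in electronic energy, between the reactant and the product, each at its lowest located minimum.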